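Student: How far along its path does the saddle point of this step lie, and does that go with other steps of its kind?

Tutor: Let us take it slowly and begin at the reactant end of the path, before any bond has started to change. Here is the reaction as drawn, with the reacting atoms labelled: `CCS[C:2](=O)[O:4]/[CH:5]=[CH:8]\[CH:7]=[N:1]\C>>CCS[C:2](=O)[N:1](C)/[CH:7]=[CH:8]\[CH:5]=[O:4]`.

On the left stands one open-chain molecule, `CCS[C:2](=O)[O:4]/[CH:5]=[CH:8]\[CH:7]=[N:1]\C`. Read it along the chain from the sulfur end. An ethyl group sits on the sulfur, and that sulfur sits on the carbonyl carbon C2. C2 also carries a doubly bonded oxygen, which has no label, and a singly bonded oxygen, O4. O4 is joined to C5. C5 is double bonded to C8, C8 is single bonded to C7, and C7 is double bonded to N1. That makes N1 an imine nitrogen, and it carries a methyl group. From O4 to N1 the chain runs through five atoms, and the three carbons among them carry one hydrogen each.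

On the right stands `CCS[C:2](=O)[N:1](C)/[CH:7]=[CH:8]\[CH:5]=[O:4]`, again one open-chain molecule, with the same atoms. C2 still carries the sulfur with its ethyl group and the doubly bonded oxygen, but its third neighbour is now N1. N1 has three single bonds, to the methyl group, to C2 and to C7. C7 is double bonded to C8, C8 is single bonded to C5, and C5 is double bonded to O4, so the chain now ends in an aldehyde group.

The step drawn here, read from left to right, is a 1,5-shift of an acyl group from oxygen to nitrogen.

The two drawings tell us which bonds have to change. The bond N1-C2 forms. The bond O4-C2 breaks. Along the chain between them, N1-C7 drops to a single bond, C7-C8 rises to a double bond, C8-C5 drops to a single bond, and C5-O4 rises to a double bond.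

Now look at what the reacting atoms bear. C2 bears the ethylthio group and the carbonyl oxygen, and it takes both with it as it changes partner from O4 to N1. N1 bears the methyl group on both sides of the arrow. C5, C8 and C7 bear their hydrogens on both sides as well.

A bond's progress is the share made of its change in Wiberg bond order from end to end of the path; the energies, electronic, in the gas phase, at B3LYP-D3(BJ)/def2-SVP, count from the minimum at the reactant end of the path. This step's barrier is 7.7 kcal/mol and its reaction energy -14.0 kcal/mol. The saddle point in numbers: N1-C2 1.91 Å (bond order 0.41) and O4-C2 1.47 Å (bond order 0.79). On the mean the two forming and breaking bonds have come 29% of their way at the saddle point; the 35 steps of its class computed alike show a median of 37%, eight of ten between 31% and 41%: this step lies under the lower end of that span. Up to a reaction energy of -6.4 kcal/mol, their median, these steps make up the more downhill half, with saddle points at a median of 35%; the other half at 37%: in this class the bonds have come less far at the saddle points of the more downhill steps; this step is of the more downhill half. Its class beside two others computed alike, in the order of their median reaction energies; each gives that median and the median of how far the bonds have come at the saddle points: a 1,5-electrocyclisation of a C-vinyl nitrile ylide, 73 steps: -42.9 kcal/mol, 25%; a 1,3-dipolar cycloaddition of a nitrone to a nitrile, 68 steps: -16.6 kcal/mol, 40%; this step's class, 35 steps: -6.4 kcal/mol, 37%. Within 6 points of the median of this step's class: there lie eight of ten or more of its steps, and so much a next step of the class has to allow for; less far the more downhill that next step is.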